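A: The forecaster saw the drawn step and the bonds that change, and it saw no number of the calculation. The step as drawn runs `C[C@@H:1]([CH2:5][CH:9]=[CH2:7])[C:8](F)=[CH2:6]>>C/[CH:1]=[C:8](/F)[CH2:6][CH2:7][CH:9]=[CH2:5]`.

B: What can anyone read off that drawing?

A: C1 carries a methyl group and C8 carries a fluorine. The chain runs C7, C9, C5, C1, C8, C6. C7-C6 forms and C5-C1 breaks. C7-C9 drops to a single bond and C9-C5 rises to a double bond. On the other side, C8-C6 drops to a single bond and C1-C8 rises to a double bond.

B: Then name it.

A: The step drawn here, read from left to right, is a Cope rearrangement.

B: How did the forecaster picture the bond changes?

A: The forecaster reasoned that six electrons would move in a cyclic array, with breaking and making proceeding together.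

B: What did it make of the methyl group on C1?

A: The forecaster reasoned that this group would loosen C5-C1. It expected C5-C1 to be somewhat longer than C7-C6 at the transition state.

B: And the fluorine?

A: The forecaster thought that a fluorine at the central position of one allyl fragment would stabilise the delocalised ring. That should pull the ring tighter and trim the barrier.

B: Where did it place the saddle point along the path?

A: The forecaster reasoned that the step would be downhill, since the product would gain an internal, fluorine-bearing alkene in place of a terminal one. It expected a central transition state.

B: Before any energy, what are we counting?

A: Unless something else is named, an energy here is an enthalpy at PBE0-D3(BJ)/def2-SVP on geometries from B3LYP-D3(BJ)/def2-SVP in the gas phase and a barrier is counted from the minimum at the reactant end of the path.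

B: How high is the climb?

A: The calculation gives a barrier of 32.1 kcal/mol in enthalpy above the minimum at the reactant end of the path at PBE0-D3(BJ)/def2-SVP//B3LYP-D3(BJ)/def2-SVP in the gas phase. The blind forecast of 31.0 kcal/mol for the barrier in enthalpy above the minimum at the reactant end of the path at PBE0-D3(BJ)/def2-SVP//B3LYP-D3(BJ)/def2-SVP in the gas phase lies 1.1 kcal/mol under the calculated value and counts as a hit.

B: And the two ends of the path?

A: The step comes with a reaction energy that comes to -1.3 kcal/mol in enthalpy between the minima at the two ends of the path at PBE0-D3(BJ)/def2-SVP//B3LYP-D3(BJ)/def2-SVP in the gas phase.

B: Now the new bond. How long is it at the saddle point?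

A: The optimised structure has C7-C6 at 2.09 Å at the transition state. The forecast of 2.00 Å for C7-C6 is 0.09 Å shorter than the calculated value and counts as a hit. For comparison, the finished bond has C7-C6 at 1.55 Å at the product end of the path.

B: And the bond that breaks?

A: The starting structure has C5-C1 at 1.55 Å at the reactant end of the path, and the saddle point has C5-C1 at 2.08 Å at the transition state. The forecast of 2.10 Å for C5-C1 is 0.02 Å longer than the calculated value and counts as a hit. Set side by side, C7-C6 at the transition state, 2.09 Å, and C5-C1, 2.08 Å, are about the same.

B: What kind of path connects the two ends?

A: The path has a single stage, and its saddle point carries a single imaginary frequency of 514i cm-1. In that mode, of the stretching of the two forming and breaking bonds in the imaginary mode, C7-C6 makes up 52%.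

B: How far have the bonds come there?

A: The bond orders are of Wiberg's kind, in the IAO basis and the charges are IAO charges, at B3LYP-D3(BJ)/def2-SVP. The saddle point carries C7-C6 with a bond order of 0.47 at the transition state and C5-C1 with a bond order of 0.46. The stretch through C9 carries C9-C5 with a bond order of 1.44 and C7-C9 with a bond order of 1.44. The stretch through C8 carries C1-C8 with a bond order of 1.37 and C8-C6 with a bond order of 1.41.

B: And as a share of the whole change?

A: C7-C6 stands at 48% of its change in bond order, and C5-C1 stands at 52% of its change in bond order. The two forming and breaking bonds have made 50% of their change in bond order on average. The blind forecast that the transition state would be central holds: the saddle point is central.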